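In `Br/[CH:5]=[CH:9]/[CH:1]=[CH2:4].CC(=O)/[CH:6]=[CH:8]/C(F)(F)F>>CC(=O)[C@@H:6]1[C@H:5](Br)[CH:9]=[CH:1][CH2:4][C@H:8]1C(F)(F)F` the job is two new carbon-carbon bonds: C4-C8 forms, joining the methylene end of the diene to the alkene carbon that carries the trifluoromethyl group, and C5-C6 forms, joining the diene end that carries bromine to the alkene carbon that carries the acetyl group. C4-C1 drops to a single bond, C9-C5 drops to a single bond and C8-C6 drops to a single bond, while C1-C9 rises to a double bond. The diene is an open chain of four carbons, C5, C9, C1 and C4 in that order, with one bromine on C5 and only hydrogens on the other three. The second molecule is a ketone with a trans carbon-carbon double bond next to its carbonyl: C6 stands directly on the carbonyl carbon, and C8 is the next carbon along. The transition state is endo, with acetyl as the reference group, and s-cis at that carbonyl, and its reacting atoms form a ring of six atoms. What is new in the product is a ring of six carbons, with bromine, acetyl and trifluoromethyl on three neighbouring ring carbons and a methylene group beside the carbon with trifluoromethyl.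

This reaction's class has a card (a summary in numbers, counted over reactions of one class), which rests on 39 reactions of our own computing; each is, as drawn, a Diels-Alder reaction; they all pair a 1-substituted open-chain diene with an (E)-1,2-disubstituted alkene; the card takes, of each reaction, the path that puts the dienophile's carbonyl, cyano or nitro group on its double bond endo (under the diene, towards its two inner carbons) and places the carbon that bears it 1,2 to the diene's substituted carbon on the new ring. All energies here are electronic, at ωB97M-V/def2-TZVP//B3LYP-D3(BJ)/def2-SVP in the gas phase, and a barrier is measured from the separated molecules. The barriers on the card centre on a median of 18.4 kcal/mol and, for eight of ten, stay between 15.1 kcal/mol and 24.7 kcal/mol. On its own members, one left out at a time, the card's estimate errs by 3.1 kcal/mol on the mean and stays within two kcal/mol for 51% of them. Without this reaction in the count the card's median, its estimate, is 18.4 kcal/mol. The calculation on this reaction itself puts the barrier at 13.0 kcal/mol. This barrier lies under the lower end of the span in which eight of ten of the card's barriers lie. The estimate came out 5.4 kcal/mol too high, a miss larger than the card's mean error of 3.1 kcal/mol. Of the two forming bonds the card counts, in each reaction, the shorter and the longer; at the saddle point, the shorter forming bond (C4-C8 here) spans 1.99 Å to 2.17 Å over the card's middle eight tenths, is estimated at 2.07 Å and calculated at 2.09 Å; the longer forming bond (C5-C6 here) spans 2.30 Å to 2.57 Å over the card's middle eight tenths, is estimated at 2.46 Å and calculated at 2.50 Å.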